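I start where the forecaster started. The forecaster thought of a fragmentation running through a ring of five atoms. I check that against the drawing. The reactant is `C#CCN1CC1`, with labels `C#[C:6][CH2:1][N:4]1C[CH2:9]1`. H9 sits on the ring carbon C9. C9 is bonded to N4, N4 to C1, C1 to C6. So the ring of reacting atoms is H9, C9, N4, C1, C6. I count five. Good.

Now the bonds. C9-H9 breaks. C6-C1 breaks. C6-H9 forms. What leaves is `C#C`. What stays is `[CH2-:1][N+:4]1=[CH:9]C1`, a three-membered ring with a positive N4 doubly bonded to C9 and a negative C1 attached.

What did the forecaster make of that second product? The forecaster mistakenly reasoned that the separated charges would have no way to spread out, though in this azomethine ylide the negative charge can spread over C1 and C9. It reasoned that a double bond inside a three-membered ring would add further cost. The product was expected to lie very high above the reactant. The forecaster concluded that the transition state should look like the products. It reasoned that H9 should then have travelled a long way toward C6, so that C9-H9 should be clearly stretched. It thought that C6-C1 should be largely broken as well. The forecaster argued that the alkyne would have to bend toward H9, and that this should cost extra. The forecaster held that C1 would have no stabilising group, which should keep the barrier high. The barrier was expected to lie close to the reaction energy.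

That is the forecast. Now I go to the saddle point itself. I begin with geometry. The calculation gives C9-H9 measuring 1.10 Å at the reactant end of the path and C6-C1 measuring 1.47 Å. At the saddle point it gives C6-H9 at 1.19 Å and C6-C1 at 2.15 Å and C9-H9 at 1.71 Å at the transition state. The stationary point has a single imaginary frequency of 482i cm-1.

Next I want the bonding. A convention is needed: by bond order is meant the Wiberg bond order in the IAO basis, by charge the IAO charge. The calculation gives C6-H9 with a bond order of 0.71 at the transition state and C9-H9 with a bond order of 0.24. For the hydrogen transfer, along the path C6-H9 and C9-H9 change together. For the carbon-carbon bond it gives C6-C1 with a bond order of 0.33 at the transition state. For the average, the three forming and breaking bonds have made 75% of their change in bond order on average.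

Now energy. A second convention: the level is B3LYP-D3(BJ)/def2-SVP in the gas phase and the energies are given in electronic energy, unless something else is named; a barrier is counted from the minimum at the reactant end of the path. The calculation gives a barrier of 75.6 kcal/mol in electronic energy above the minimum at the reactant end of the path at B3LYP-D3(BJ)/def2-SVP in the gas phase. For the whole step it gives a reaction energy of 60.6 kcal/mol in electronic energy between the minima at the two ends of the path at B3LYP-D3(BJ)/def2-SVP in the gas phase. At this level the barrier lies further above the reaction energy than the forecaster expected.

I go through the guesses one at a time. On the position of the saddle point: the blind forecast that the transition state would be late holds: this is a late transition state. On the carbon-carbon distance: the blind forecast of 2.15 Å for C6-C1 at the transition state came out exactly right, which counts as a hit. On the carbon-hydrogen distance: the forecast of 1.45 Å for C9-H9 came out 0.26 Å too short. On the height: the blind forecast of 78.0 kcal/mol for the barrier in electronic energy above the minimum at the reactant end of the path at B3LYP-D3(BJ)/def2-SVP in the gas phase came out 2.4 kcal/mol too high. On the same geometries the more reliable ωB97M-V/def2-TZVP gives this step a barrier of 84.0 kcal/mol and a reaction energy of +66.7 kcal/mol.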